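Student: How high does the barrier come out when the carbamoyl group moves from nitrogen to oxygen while an aziridine closes, and how far off was a forecast made from the drawings alone?

Let us begin with what the forecaster could see, and what it could not. It had the two structures, `C[C:2](C[N:3](C)[C:9](N)=O)=[O:7]` and `C[C:2]1([O:7][C:9](N)=O)C[N:3]1C`, the list of bonds that change, and the question. It had no energy, no length and no bond order from any calculation.

The drawings themselves say this. N3 carries a methyl group, a methylene group that leads on to C2, and the carbamoyl carbon C9. C2 is the ketone carbon, and O7 is its oxygen. In the product N3-C2 forms, which closes a three-membered ring of N3, C2 and the methylene carbon. C9-O7 forms as well, and N3-C9 breaks, so the carbamoyl group ends up on oxygen. C2-O7 drops to a single bond. The four reacting atoms C2, O7, C9 and N3 make a ring of four at the transition state.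

From this the forecaster reasoned toward a costly step. It argued that the orbitals in a four-center shift could not align well. It thought that the lone pair on the nitrogen would be tied up with the carbamoyl group and would not be a free nucleophile toward the ketone carbon. The ketone oxygen was expected to be a weak nucleophile. The forecaster reasoned that the product gives up a ketone and an amide-type bond for a three-membered ring and a carbamate, so that the step should cost energy. The forecaster concluded that the transition state should look like the product and should therefore be late. For the geometry it expected the new bond from nitrogen to the ketone carbon to be already fairly short. The forecaster pictured the bond from nitrogen to the carbamoyl carbon as stretched past its amide length but not yet cleaved, since the oxygen would have to engage that carbon while the nitrogen leaves.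

Now the calculation, geometry before energy. The saddle point has N3-C2 at 1.52 Å and C9-O7 at 1.83 Å and N3-C9 at 1.66 Å at the transition state. For reference, the calculation gives N3-C9 measuring 1.40 Å at the reactant end of the path, and it gives N3-C2 measuring 1.42 Å at the product end of the path.

How far has each bond gone? One convention is needed here: by bond order is meant the Wiberg bond order in the IAO basis, by charge the IAO charge, at B3LYP-D3(BJ)/def2-SVP. On that scale N3-C2 has made 78% of its change in bond order at the transition state, and N3-C9 has made 43% of its change in bond order. For the bond to oxygen, C9-O7 has made 41% of its change in bond order. Over the whole set, the three forming and breaking bonds have made 54% of their change in bond order on average. As for the course of the reaction, the path has a single stage.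

Then the energies, and again one convention: barriers are counted from the minimum at the reactant end of the path; unless something else is named they are given in electronic energy, in the gas phase, at ωB97M-V/def2-TZVP//B3LYP-D3(BJ)/def2-SVP. The calculation gives a 61.3 kcal/mol barrier in electronic energy above the minimum at the reactant end of the path at ωB97M-V/def2-TZVP//B3LYP-D3(BJ)/def2-SVP in the gas phase. For the step as a whole it gives a reaction energy of 21.3 kcal/mol in electronic energy between the minima at the two ends of the path at ωB97M-V/def2-TZVP//B3LYP-D3(BJ)/def2-SVP in the gas phase.

That leaves the guesses, taken one at a time. On the height of the climb, the blind forecast of 52.0 kcal/mol for the barrier in electronic energy above the minimum at the reactant end of the path at ωB97M-V/def2-TZVP//B3LYP-D3(BJ)/def2-SVP in the gas phase came out 9.3 kcal/mol too low. On where the saddle point lies along the way, the blind forecast that the transition state would be late does not hold: the transition state is central. On the ring-closing bond, the blind forecast of 2.05 Å for N3-C2 at the transition state came out 0.53 Å too long. On the bond that the carbamoyl group leaves, the forecast of 1.90 Å for N3-C9 came out 0.24 Å too long.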